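Put yourself where the forecaster stood. You have two structures, the bonds that change, the level and the medium. You are asked for a barrier, for lengths and for the look of the transition state. You have no number from the calculation.

Here is the step as drawn: `C/[N+:2]([CH2-:5])=[CH:3]\c1ccc(F)cc1.[CH2:8]=[CH2:7]>>C[N:2]1[CH2:5][CH2:7][CH2:8][C@H:3]1c1ccc(F)cc1`. As drawn, from left to right, this step is a 1,3-dipolar cycloaddition of an azomethine ylide to an alkene. Partner A is `[CH2-:5]/[N+:2](C)=[CH:3]/c1ccc(F)cc1`, which bears N2, C3 and C5, and partner B is `[CH2:8]=[CH2:7]`, which bears C7 and C8.

Read the drawing with me. In partner A, N2 carries a methyl group and a formal positive charge. N2 is double-bonded to C3, and C3 bears the fluorophenyl ring. The other neighbour of N2 is C5, a methylene end with a formal negative charge. Partner B is the plain alkene, with C7 double-bonded to C8. Two bonds form, C3-C8 and C5-C7. C3-N2 drops to a single bond, and so does C8-C7. The product holds a ring of five atoms: N2, C3, C8, C7 and C5.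

What would you make of that? The forecaster reasoned that the unsubstituted methylene end C5 should come close to partner B. It reasoned that C3 would stay further off because the aryl ring would spread part of the dipole character. The forecaster concluded that C5-C7 should be the shorter forming bond and C3-C8 the longer. The forecaster guessed a figure for each.

How high should the climb be? The forecaster judged partner A a reactive dipole with a high-lying orbital. It guessed a figure for the barrier from the complex of the two partners, with an unactivated alkene as the partner.

And the look of the transition state? The forecaster reasoned that two strong new bonds would be gained for the loss of two pi bonds. It concluded that the step should be strongly exothermic and that the transition state should be early.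

Now turn to the calculation. The path runs in one stage, and the transition state has a single imaginary frequency of 261i cm-1. In that mode, C3-C8 makes up 38% of the stretching of the two forming bonds in the imaginary mode, and C5-C7 makes up 62% of the stretching of the two forming bonds in the imaginary mode.

Start with the new bond that joins C3 to C8. The optimised structure has a C3-C8 distance of 2.49 Å at the transition state. The forecast of 2.35 Å for C3-C8 turned out 0.14 Å too short, which counts as a hit.

Then comes the bond that joins C5 to C7, where the calculation finds a C5-C7 distance of 2.45 Å. The forecast of 2.15 Å for C5-C7 turned out 0.30 Å too short.

Where do you find these two bonds in the product? The path ends with a C3-C8 distance of 1.55 Å at the product end of the path and a C5-C7 distance of 1.56 Å.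

Now for the energies. Unless something else is named, an energy here is an electronic energy at ωB97M-V/def2-TZVP on geometries from B3LYP-D3(BJ)/def2-SVP in the gas phase and a barrier is counted from the complex of the two partners. Take the overall balance to begin with: the step has a reaction energy that comes to -67.6 kcal/mol in electronic energy between the minima at the two ends of the path at ωB97M-V/def2-TZVP//B3LYP-D3(BJ)/def2-SVP in the gas phase. And the climb? The calculation gives a barrier that comes to 2.0 kcal/mol in electronic energy above the complex of the two partners at ωB97M-V/def2-TZVP//B3LYP-D3(BJ)/def2-SVP in the gas phase. The blind forecast of 10.0 kcal/mol for the barrier in electronic energy above the complex of the two partners at ωB97M-V/def2-TZVP//B3LYP-D3(BJ)/def2-SVP in the gas phase turned out 8.0 kcal/mol too high.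

Which frontier orbitals face each other? Partner A brings the HOMO of partner A at -4.3 eV at B3LYP-D3(BJ)/def2-SVP and the LUMO of partner A at -1.1 eV at B3LYP-D3(BJ)/def2-SVP. Partner B brings the HOMO of partner B at -7.5 eV at B3LYP-D3(BJ)/def2-SVP and the LUMO of partner B at 0.1 eV at B3LYP-D3(BJ)/def2-SVP. You can now compare the two pairings: the gap from the HOMO of partner A to the LUMO of partner B at B3LYP-D3(BJ)/def2-SVP, 4.5 eV, is smaller than the gap from the HOMO of partner B to the LUMO of partner A at B3LYP-D3(BJ)/def2-SVP, 6.4 eV.

The bond orders are of Wiberg's kind, in the IAO basis and the charges are IAO charges, at B3LYP-D3(BJ)/def2-SVP. Look at the charge of the two partners next: partner A has given up 0.11 e of charge at the transition state.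

How far have the bonds come? The two new bonds carry a C3-C8 bond order of 0.22 at the transition state and a C5-C7 bond order of 0.26. The bonds of the two partners stand at a C3-N2 bond order of 1.28, a C5-N2 bond order of 1.33 and a C8-C7 bond order of 1.72. Measured against the whole path, C3-C8 has made 18% of its change in bond order, and C5-C7 has made 21% of its change in bond order. At the transition state, C5-C7 and C3-C8 are about equally far along. The two forming bonds have made 20% of their change in bond order on average at the transition state. The blind forecast that the transition state would be early holds: the saddle point is early.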